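How high is the barrier of the step `C[S:2](C)=O.COc1ccc([C:7](=[O:3])[O:9][OH:4])cc1>>C[S:2](C)(=O)=[O:4].COc1ccc([C:7]([OH:3])=[O:9])cc1`, and how does that number depend on the level of theory and the medium? S2 carries two methyl groups and one oxygen. O4 is the terminal oxygen of the peroxide: it bears H4 and is joined to O9. O9 sits on C7, which also carries the carbonyl oxygen O3 and the aromatic ring with its para-methoxy group. As drawn, from left to right, this step is an oxidation of a sulfoxide to a sulfone by a peracid. From left to right, S2-O4 forms, H4-O3 forms, O4-H4 breaks and O4-O9 breaks. C7-O3 drops to a single bond and O9-C7 rises to a double bond.

From the structures one would expect a single cyclic transfer, with the sulfur lone pair attacking O4 along the axis of the oxygen-oxygen bond. The forecaster reasoned that a sulfur already bearing one oxygen would be a weaker nucleophile than a sulfide and should cost more in the transition state. The forecaster argued that the methoxy group would make the peroxide oxygen slightly less electrophilic, and that this would nudge the barrier upward. The methyl groups on sulfur should offer little hindrance. For the overall energy, the forecaster reasoned that a very weak oxygen-oxygen bond and an oxygen-hydrogen bond would be traded for a strong sulfur-oxygen bond and a hydroxyl bond. It expected the new sulfur-oxygen bond to release far more energy than the cleavage of the peroxide would cost.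

For the energies that answer the question, barriers are counted from the separated molecules; unless something else is named they are given in electronic energy, in the gas phase, at ωB97M-V/def2-TZVP//B3LYP-D3(BJ)/def2-SVP. The calculation gives a barrier in electronic energy above the separated molecules at ωB97M-V/def2-TZVP//B3LYP-D3(BJ)/def2-SVP in the gas phase that comes to 17.3 kcal/mol. The blind forecast of 18.0 kcal/mol for the barrier in electronic energy above the separated molecules at ωB97M-V/def2-TZVP//B3LYP-D3(BJ)/def2-SVP in the gas phase came out 0.7 kcal/mol too high, which counts as a hit.

Other levels on the same geometries come next. Side by side, the barrier in electronic energy above the separated molecules in the gas phase, always with the saddle point and the minima on both sides as optimised at B3LYP-D3(BJ)/def2-SVP, comes to 6.2 kcal/mol at B3LYP-D3(BJ)/def2-SVP, 20.6 kcal/mol at M06-2X/def2-TZVP, 9.9 kcal/mol at PBE0-D3(BJ)/def2-TZVP, 15.4 kcal/mol at ωB97X-D/6-311+G(d,p) and 17.3 kcal/mol at ωB97M-V/def2-TZVP. Set against the level of the geometry, in electronic energy in the gas phase, the change from B3LYP-D3(BJ)/def2-SVP to PBE0-D3(BJ)/def2-TZVP//B3LYP-D3(BJ)/def2-SVP raises the barrier, counted from the separated molecules, by 3.7 kcal/mol. Next, in electronic energy in the gas phase, the change from B3LYP-D3(BJ)/def2-SVP to ωB97X-D/6-311+G(d,p)//B3LYP-D3(BJ)/def2-SVP raises the barrier, counted from the separated molecules, by 9.2 kcal/mol. Last among these, in electronic energy in the gas phase, the change from B3LYP-D3(BJ)/def2-SVP to M06-2X/def2-TZVP//B3LYP-D3(BJ)/def2-SVP raises the barrier, counted from the separated molecules, by 14.4 kcal/mol.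

The continuum media come at the end of the list. Going from the gas phase to a conductor-like polarizable continuum model of acetonitrile at B3LYP-D3(BJ)/def2-SVP, in electronic energy, moves the barrier, counted from the separated molecules, by 0.0 kcal/mol, which counts as about the same, and going from the gas phase to the SMD (solvation model based on density) continuum model of acetonitrile at B3LYP-D3(BJ)/def2-SVP, in electronic energy, moves the barrier, counted from the separated molecules, by 0.5 kcal/mol, which counts as about the same. Going from the gas phase to a conductor-like polarizable continuum model of toluene at B3LYP-D3(BJ)/def2-SVP, in electronic energy, moves the barrier, counted from the separated molecules, by 0.0 kcal/mol, which counts as about the same, and going from the gas phase to the SMD (solvation model based on density) continuum model of toluene at B3LYP-D3(BJ)/def2-SVP, in electronic energy, moves the barrier, counted from the separated molecules, by 0.6 kcal/mol, which counts as about the same.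

The step leads on to the sulfone and the carboxylic acid. It has a reaction energy of -72.0 kcal/mol in electronic energy between the separate, relaxed molecules of the two sides at ωB97M-V/def2-TZVP//B3LYP-D3(BJ)/def2-SVP in the gas phase. The blind forecast of -70.0 kcal/mol for the reaction energy in electronic energy between the separate, relaxed molecules of the two sides at ωB97M-V/def2-TZVP//B3LYP-D3(BJ)/def2-SVP in the gas phase came out 2.0 kcal/mol too high, which counts as a hit. The path has a reaction energy of -81.1 kcal/mol in electronic energy between the minima at the two ends of the path at ωB97M-V/def2-TZVP//B3LYP-D3(BJ)/def2-SVP in the gas phase. The same path shows a reaction energy of -66.8 kcal/mol in electronic energy between the minima at the two ends of the path at B3LYP-D3(BJ)/def2-SVP in the gas phase.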